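`C1CC1[C:2]#[N+:1][O-:5].COC[C:6]#[CH:3]>>COC[c:6]1[c:2](C2CC2)[n:1][o:5][cH:3]1`

`C1CC1[C:2]#[N+:1][O-:5].CO[C:6]#[CH:3]>>CO[c:6]1[c:2](C2CC2)[n:1][o:5][cH:3]1`

The pair shown is made of two reactions of a single class: from left to right as drawn, a 1,3-dipolar cycloaddition of a nitrile oxide to an alkyne each time.

In both reactions the left-hand side holds the same nitrile oxide, with a cyclopropyl group on C2, a triple bond C2-N1, and O5 bonded to N1; N1 carries the formal positive charge and O5 the formal negative charge. Its partner in each case is an alkyne with a triple bond C6-C3, where C3 bears a hydrogen atom and C6 a substituent. The right-hand side of each reaction is a single molecule built on a five-membered ring of C2, N1, O5, C3 and C6, and the two formal charges are gone. Two bonds are new on that side: C2-C6 and O5-C3. No atom loses a bonded neighbour, but the triple bonds C2-N1 and C6-C3 are gone, and both pairs of atoms stand in the ring. The one group that changes is the substituent on C6. In the methoxymethyl member it is a methoxymethyl group, attached through its methylene carbon, which separates the oxygen from C6. In the methoxy member it is a methoxy group, with its oxygen bonded directly to C6. On both sides of each reaction the group stands on C6, an atom of the new bond C2-C6.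

The level B3LYP-D3(BJ)/def2-SVP and the gas phase are common to the four reaction energies; a reaction energy is, for both members, the difference between the separate, relaxed molecules of the two sides, left-hand side subtracted from right-hand side; lower means further towards the negative; at 1.0 kcal/mol or less apart, two reaction energies are too close to call; the structures of reactants and products were optimised once, at B3LYP-D3(BJ)/def2-SVP, and their harmonic frequencies come from that level too; each free energy is that of ideal gases at 1 atm and 298.15 K; both reactions join two molecules into one; the entropy lost with the free motion of two molecules enters only the free energy, with a plus sign.

In electronic energy the methoxymethyl member shows a reaction energy of -83.5 kcal/mol, the methoxy member one of -85.1 kcal/mol: a difference of 1.6 kcal/mol, and the methoxy member lies lower.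

Taken in free energy, the reaction energy is -65.0 kcal/mol in the methoxymethyl member's case and -67.6 kcal/mol in the methoxy member's: the methoxy member is lower in reaction energy by 2.6 kcal/mol.

Subtracting the methoxymethyl member's reaction energy from the methoxy member's gives the energy of a formal exchange: the methoxy member's reaction forwards, the methoxymethyl member's backwards.

The shifts from electronic energy to free energy are +18.5 kcal/mol (the methoxymethyl member) and +17.5 kcal/mol (the methoxy member): the difference goes from -1.6 kcal/mol to -2.6 kcal/mol, a change of 1.0 kcal/mol.

The count for this class covers 101 pairs built from 82 reactions: by size, reaction energies shift by 17.8 kcal/mol in the median and differences change by 0.8 kcal/mol; eight in ten differences change by no more than 1.6 kcal/mol; 61 pairs can be ranked in electronic energy, and in free energy the ranking is unchanged in 52, reversed in none and lost, as too close, in 9; this pair was itself counted.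

For a pair of the class that was not counted, the difference in electronic energy serves as the estimate in free energy, to within 1.6 kcal/mol eight times out of ten; the ranking is kept in 52 of 61 ranked pairs; single reaction energies are shifted at least twice as much, 17.8 kcal/mol against 0.8 kcal/mol in the median; agreement between the two settings is counted; the accuracy of the harmonic treatment is a separate matter.

Carried over unchanged, this pair's difference would be off by 1.0 kcal/mol, within the 1.6 kcal/mol allowed; the methoxy member stays the lower member, in electronic energy and in free energy.

How often such an estimate holds was counted on some computed cases of the class; for further cases it may hold less often.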